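`CC(N)C[C:1](=O)[O:4][C-:5]=[NH2+:8]`

Two bonds carry this step. C5-C1 forms. C1-O4 breaks. I write the whole change down once so I can keep the labels straight: `CC(N)C[C:1](=O)[O:4][C-:5]=[NH2+:8]>>CC(N)C[C:1](=O)[C:5](=[O:4])[NH2:8]`.

I read the reactant, `CC(N)C[C:1](=O)[O:4][C-:5]=[NH2+:8]`. C1 is a carbonyl carbon. It holds a methylene group on one side and O4 on the other. O4 is bonded to C5. C5 is drawn with a negative formal charge and a double bond to N8, which is drawn with a positive formal charge and two hydrogens. C5 has only these two neighbours, O4 and N8.

Now the product, `CC(N)C[C:1](=O)[C:5](=[O:4])[NH2:8]`. C1 is still a carbonyl carbon, but its partner is now C5. O4 stays on C5 and is drawn there as a carbonyl oxygen. N8 is a plain amino group on C5. The formal charges are gone. So the acyl group on C1 moves from O4 to the neighbouring atom C5. The drawn structures also change around C5. C5-O4 rises to a double bond. C5-N8 drops to a single bond.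

The three atoms that matter are C1, O4 and C5. O4 is bonded to both of the others at the reactant end. When C5 reaches for C1, a ring of three atoms closes at the transition state. I note that and move on.

My questions are these. How long are C5-C1 and C1-O4 on the way up? Where on the path does the transition state lie? How high is the barrier? Does the path run in one go or does it pause? And where do the two bonds stand at the product end?

I settle the conventions next. Throughout, by bond order is meant the Wiberg bond order in the IAO basis, by charge the IAO charge. Also, energies are given in electronic energy at B3LYP-D3(BJ)/def2-SVP in the gas phase, unless something else is named, and a barrier is counted from the minimum at the reactant end of the path.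

I walk the path from the reactant end. I stop on the climb and look at the triangle, at the gap between C5 and C1 and at the bond that still holds C1 to O4. The calculation gives this situation: 49% into the stretch of the path in which the bonds change, the electronic energy at B3LYP-D3(BJ)/def2-SVP in the gas phase stands at 18.2 kcal/mol above the minimum at the reactant end of the path; C5-C1 is 1.86 Å long (bond order 0.36), C1-O4 is 1.55 Å long (0.66).

Next question: where is the top? In the calculation, the transition state comes at 57% of the stretch of the path in which the bonds change. On its character, judged by how far the bond changes have come, the transition state is central.

How do the two bonds share the work? For the new bond, C5-C1 reaches half of its change at 54% of the stretch of the path in which the bonds change. For the old one, C1-O4 reaches half of its change at 61% of that stretch.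

Is there any resting place along the way? According to the calculation, the path runs in one stage.

Now the height. The calculation gives a barrier of 19.2 kcal/mol in electronic energy above the minimum at the reactant end of the path at B3LYP-D3(BJ)/def2-SVP in the gas phase. A second level on the same geometries gives a barrier of 20.9 kcal/mol in electronic energy above the minimum at the reactant end of the path at ωB97M-V/def2-TZVP//B3LYP-D3(BJ)/def2-SVP in the gas phase.

One thing is left. I go over the top and on toward the product end. There I look at the same two distances again, and at the energy. The calculation finds that 97% into the stretch of the path in which the bonds change, the electronic energy at B3LYP-D3(BJ)/def2-SVP in the gas phase stands at -9.1 kcal/mol above the minimum at the reactant end of the path; C5-C1 is 1.57 Å long (bond order 0.87), C1-O4 is 2.03 Å long (0.15).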